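`F[Si:1](F)(F)[CH2:2]/[CH:8]=[CH:6]/Cl`

What does one group on C6 do to the barrier when a trifluorosilyl group moves from C2 to C6? I start with the chloro member, and I draw it with its labels: `F[Si:1](F)(F)[CH2:2]/[CH:8]=[CH:6]/Cl>>F[Si:1](F)(F)[C@H:6](Cl)[CH:8]=[CH2:2]`. Silicon sits on C2 in the reactant. It ends up on C6. I read two drawn changes in the same step: Si1-C6 forms and Si1-C2 breaks. C2-C8 rises to a double bond, and C8-C6 drops to a single bond. That is the skeleton of the step, and I commit to it.

The other member carries a 3-(trifluoromethyl)phenyl group on C6: `FC(F)(F)c1cccc(/[CH:6]=[CH:8]/[CH2:2][Si:1](F)(F)F)c1`. Everything else in the two molecules is identical. The change therefore sits right on an atom that gains a bond. I have three questions now. How high is each barrier? What happens at the new bond to C6? What happens at the breaking bond to C2?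

Energies come in here. Energies are given in electronic energy at ωB97M-V/def2-TZVP//B3LYP-D3(BJ)/def2-SVP in the gas phase, unless something else is named, and a barrier is counted from the reactant at its lowest located minimum. For the barrier itself, going from the 3-(trifluoromethyl)phenyl member to the chloro member raises the barrier in electronic energy above the reactant at its lowest located minimum at ωB97M-V/def2-TZVP//B3LYP-D3(BJ)/def2-SVP in the gas phase by 2.7 kcal/mol, from 47.5 kcal/mol to 50.2 kcal/mol.

Now I look at each saddle point. By bond order is meant the Wiberg bond order in the IAO basis, by charge the IAO charge, at B3LYP-D3(BJ)/def2-SVP. I begin at the changed carbon with Si1-C6, and then I take Si1-C2. Si1-C6 at the transition state of the 3-(trifluoromethyl)phenyl member, 2.19 Å, and Si1-C2, 2.22 Å, are about the same. Si1-C6 at the transition state of the chloro member, 2.17 Å, and Si1-C2, 2.19 Å, are about the same. Setting the pair side by side, the two members are about the same in the Si1-C6 distance, the Si1-C2 distance, the charge on Si1 and the charge on C2, all at the transition state.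

How far has each bond come? Si1-C2 is further along than Si1-C6 at the transition state of the 3-(trifluoromethyl)phenyl member, and at the transition state of the chloro member, Si1-C2 is further along than Si1-C6. Along the path, the transition state is central in both members.

C6 carries the change, and I ask what charge sits there. The charge on C6 at the transition state of the 3-(trifluoromethyl)phenyl member, -0.30 e, is more positive than that at the transition state of the chloro member, -0.33 e.

Where does the step end? The reaction energy in electronic energy between the separate, relaxed molecules of the two sides at ωB97M-V/def2-TZVP//B3LYP-D3(BJ)/def2-SVP in the gas phase for the 3-(trifluoromethyl)phenyl member, 5.7 kcal/mol, and that for the chloro member, 4.8 kcal/mol, are about the same.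

One more look at the two barriers remains. The barrier in electronic energy above the reactant at its lowest located minimum at B3LYP-D3(BJ)/def2-SVP in the gas phase for the 3-(trifluoromethyl)phenyl member, 47.1 kcal/mol, is lower than that for the chloro member, 50.8 kcal/mol.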